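A: Both paths start from `C[B:7](C)[C@@H:3]1[CH:4]=[CH:5][CH:2]=[C:9]1c1ccco1`, and both move one group around one ring. The ring is a five-membered carbon ring with two double bonds, and a furan ring stands on it as a substituent. Boron, B7, carries two methyl groups and is bonded to C3, which also has a hydrogen. C9, next to C3, bears the furan ring. On both paths B7-C3 breaks. On both, C2-C5 rises to a double bond, while C9-C2 and C4-C5 drop to single bonds. No hydrogen moves, and the bonds of the furan ring and of the methyl groups stay as drawn.

B: Then where do they part?

A: At the carbon that receives boron. C3 has two ring neighbours: C9 with the furan ring, and C4 with a hydrogen. One path is the shift onto the substituted carbon, `C[B:7](C)[C@@H:3]1[CH:4]=[CH:5][CH:2]=[C:9]1c1ccco1>>C[B:7](C)[C@:9]1(c2ccco2)[CH:3]=[CH:4][CH:5]=[CH:2]1`. Here B7-C9 forms and C3-C4 rises to a double bond. The product, `CB(C)C1(c2ccco2)C=CC=C1`, has boron and the furan ring on one carbon, and that carbon has no double bond left. The other path is the shift away from the group, `C[B:7](C)[C@@H:3]1[CH:4]=[CH:5][CH:2]=[C:9]1c1ccco1>>C[B:7](C)[C@H:4]1[CH:3]=[C:9](c2ccco2)[CH:2]=[CH:5]1`. Here B7-C4 forms and C3-C9 rises to a double bond. Its product, `CB(C)[C@@H]1C=CC(c2ccco2)=C1`, has boron on a carbon with a hydrogen, and the furan ring stays on a carbon of a double bond.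

B: That leaves three questions. How far have the two boron bonds come at each transition state? How high is each barrier? And what sets the two transition states apart?

A: Start with the shift onto the substituted carbon. By bond order is meant the Wiberg bond order in the IAO basis, at B3LYP-D3(BJ)/def2-SVP. Reading the two boron bonds there, B7-C9 stands at 73% of its change in bond order at the transition state of the shift onto the substituted carbon path, and B7-C3 stands at 58% of its change in bond order.

B: And the pair as a whole?

A: On average the two forming and breaking bonds stand at 66% of their change in bond order.

B: Now the other neighbour, C4. What do its boron bonds show?

A: In the calculation, B7-C4 stands at 61% of its change in bond order at the transition state of the shift away from the group path, and B7-C3 stands at 50% of its change in bond order. On average the two forming and breaking bonds stand at 56% of their change in bond order.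

B: Then the heights. What separates the two transition states in energy?

A: The level is ωB97M-V/def2-TZVP//B3LYP-D3(BJ)/def2-SVP in the gas phase and the energies are given in electronic energy, unless something else is named; a barrier is counted from the reactant at its lowest located minimum. Across the fork, going from the shift onto the substituted carbon path to the shift away from the group path lowers the barrier in electronic energy above the reactant at its lowest located minimum at ωB97M-V/def2-TZVP//B3LYP-D3(BJ)/def2-SVP in the gas phase by 5.0 kcal/mol, from 8.9 kcal/mol to 3.9 kcal/mol. With those two barriers in view, the shift away from the group path is favoured over the shift onto the substituted carbon path, of the paths computed.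

B: Where on its path does each transition state stand?

A: The computed structures place them like this: the transition state of the shift onto the substituted carbon path is late, while the transition state of the shift away from the group path is central.

B: What do the boron bonds show when the two transition states are set beside each other?

A: The mean share of their change in bond order that the two forming and breaking bonds have made at the transition state of the shift away from the group path, 56%, is smaller than that at the transition state of the shift onto the substituted carbon path, 66%.

B: And B7-C3, the bond that breaks on both paths?

A: The share of its change in bond order that B7-C3 has made at the transition state of the shift away from the group path, 50%, is smaller than that at the transition state of the shift onto the substituted carbon path, 58%.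

B: How evenly do the forming and breaking bonds move on each path?

A: The synchronicity at the transition state of the shift onto the substituted carbon path, 0.89, and that at the transition state of the shift away from the group path, 0.90, are about the same.

B: Now the two products. What lies between each of them and the reactant?

A: The reaction energy in electronic energy between the separate, relaxed molecules of the two sides at ωB97M-V/def2-TZVP//B3LYP-D3(BJ)/def2-SVP in the gas phase on the shift onto the substituted carbon path, 5.5 kcal/mol, is higher than that on the shift away from the group path, 1.3 kcal/mol.

B: And the barriers at the level of the geometries?

A: The barrier in electronic energy above the reactant at its lowest located minimum at B3LYP-D3(BJ)/def2-SVP in the gas phase on the shift onto the substituted carbon path, 11.6 kcal/mol, is higher than that on the shift away from the group path, 4.7 kcal/mol.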